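Start with what is drawn. The azide `C[Si](C)(C)[N:4]=[N+:7]=[N-:2]` has three nitrogens in a row. N4 carries the trimethylsilyl group, N7 stands in the middle with a formal plus charge, and N2 is the bare end with a formal minus charge. The alkene `C/[CH:6]=[CH:5]\[N+](=O)[O-]` has two carbons in its double bond, each with one hydrogen. C5 carries the nitro group and C6 carries the methyl group. Each molecule thus has two different ends, and those ends can meet in two ways.

One way is the path called nitro-bearing carbon at substituted nitrogen, drawn as `C[Si](C)(C)[N:4]=[N+:7]=[N-:2].C/[CH:6]=[CH:5]\[N+](=O)[O-]>>C[Si](C)(C)[N:4]1[N:7]=[N:2][C@H:6](C)[C@@H:5]1[N+](=O)[O-]`. Here N4-C5 forms and N2-C6 forms. The nitrogen with the silyl group ends up joined to the carbon with the nitro group. Its product is `C[C@H:6]1[N:2]=[N:7][N:4]([Si](C)(C)C)[C@H:5]1[N+](=O)[O-]`, and walking round that ring one meets N4, N7, N2, C6, C5 and then N4 again.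

The other way is the path called nitro-bearing carbon at terminal nitrogen, drawn as `C[Si](C)(C)[N:4]=[N+:7]=[N-:2].C/[CH:6]=[CH:5]\[N+](=O)[O-]>>C[Si](C)(C)[N:4]1[N:7]=[N:2][C@H:5]([N+](=O)[O-])[C@@H:6]1C`. Here N4-C6 forms and N2-C5 forms. The nitrogen with the silyl group ends up joined to the carbon with the methyl group. Its product is `C[C@H:6]1[C@@H:5]([N+](=O)[O-])[N:2]=[N:7][N:4]1[Si](C)(C)C`, and the walk round this ring goes N4, N7, N2, C5, C6 and back to N4.

Both rings hold five atoms, and every atom of the two starting molecules stays in the product. The silyl group stays on N4, the nitro group stays on C5, and the methyl group stays on C6. N4-N7 drops to a single bond, and C5-C6 drops to a single bond. N7-N2 is drawn double in the azide and double in each ring.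

What might the structures alone tell a chemist? The forecaster reasoned that the nitro group would make the alkene strongly electron poor. It thought that the filled azide orbital and the empty alkene orbital would be the pair that counts. The forecaster expected the largest coefficient of that empty orbital on C6. The forecaster mistook N2 for the nucleophilic end of the azide and N4 for the electrophilic end, whereas in an azide the substituted nitrogen is the nucleophilic end and the terminal nitrogen is the electrophilic one. On that premise, the forecaster expected that the matched pairing would join N2 to C6 and N4 to C5. It thought that the silyl group next to the nitro group would push somewhat against this pairing. It judged that the supposed electronic preference should outweigh that push. The forecaster expected that the nitro-bearing carbon at substituted nitrogen path would have the lower barrier.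

Unless something else is named, barriers are counted from the separated molecules and given in electronic energy, in the gas phase, at ωB97M-V/def2-TZVP//B3LYP-D3(BJ)/def2-SVP. The blind forecast that the nitro-bearing carbon at substituted nitrogen path would have the lower barrier does not hold: the barrier in electronic energy above the separated molecules at ωB97M-V/def2-TZVP//B3LYP-D3(BJ)/def2-SVP in the gas phase on the nitro-bearing carbon at terminal nitrogen path, 19.9 kcal/mol, and that on the nitro-bearing carbon at substituted nitrogen path, 20.1 kcal/mol, are about the same.

Read as a gap, the barrier in electronic energy above the separated molecules at ωB97M-V/def2-TZVP//B3LYP-D3(BJ)/def2-SVP in the gas phase of the nitro-bearing carbon at substituted nitrogen path and that of the nitro-bearing carbon at terminal nitrogen path lie 0.2 kcal/mol apart, which counts as about the same. The nitro-bearing carbon at terminal nitrogen path and the nitro-bearing carbon at substituted nitrogen path lie too close to name a winner.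

What do the two transition states look like? On each path the five reacting atoms form a ring at the transition state. By bond order is meant the Wiberg bond order in the IAO basis, at B3LYP-D3(BJ)/def2-SVP. Take the new bonds one path at a time. N4-C5 has made 36% of its change in bond order at the transition state of the nitro-bearing carbon at substituted nitrogen path, and N2-C6 has made 48% of its change in bond order. Turning to the rival ring closure, N4-C6 has made 44% of its change in bond order at the transition state of the nitro-bearing carbon at terminal nitrogen path, and N2-C5 has made 35% of its change in bond order. Set beside each other, the two paths are about the same in the mean share of their change in bond order that the two forming bonds have made and the synchronicity, all at the transition state.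

Now for the two rings at the end of each path. The reaction energy in electronic energy between the separate, relaxed molecules of the two sides at ωB97M-V/def2-TZVP//B3LYP-D3(BJ)/def2-SVP in the gas phase on the nitro-bearing carbon at substituted nitrogen path, -30.2 kcal/mol, is lower than that on the nitro-bearing carbon at terminal nitrogen path, -24.0 kcal/mol.

A second pair of barriers can stand beside the first pair. The barrier in electronic energy above the separated molecules at B3LYP-D3(BJ)/def2-SVP in the gas phase on the nitro-bearing carbon at substituted nitrogen path, 13.0 kcal/mol, is lower than that on the nitro-bearing carbon at terminal nitrogen path, 14.6 kcal/mol.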